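Notes for later, on this step: `C/[N+:2]([CH2-:7])=[CH:4]/[C:6](C)=[O:1].CN(C)C(=O)[C:5]#[CH:8]>>CN(C)C(=O)[C:5]1=[CH:8][C@@H:4]([C:6](C)=[O:1])[N:2](C)[CH2:7]1`.

At first sight the forecaster thought that C7 and C4 were very different ends. It reasoned that C7 carried no stabilising group and would be the more nucleophilic carbon. It expected C4 to be sluggish, with the acetyl group on it spreading the charge. On the other molecule, the forecaster argued that the amide group would draw density mainly from the terminal carbon C8, and that C5 would be the less reactive site. The new bonds would then pair the nucleophilic C7 with the duller C5 and the sluggish C4 with the more electrophilic C8. The forecaster judged this pairing to be electronically mismatched. It concluded that the two forming bonds should not be pulled strongly apart in their development. Even so it expected C7-C5 to be somewhat more advanced than C4-C8, since C7 should be the most reactive atom present.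

For the barrier, the forecaster reasoned that two reactive molecules should keep the electronic part of the climb down. It argued that the entropy penalty of joining two molecules would add to that in free energy, and that the mismatched pairing would add further. It judged the step to be strongly exergonic, so it expected an early transition state with both forming bonds still long.

Now the structures as drawn. As drawn, from left to right, this step is a 1,3-dipolar cycloaddition of an azomethine ylide to an alkyne. Partner A is `[CH2-:7]/[N+:2](C)=[CH:4]\[C:6](C)=[O:1]`, which bears O1, N2, C4, C6 and C7, and partner B is `[CH:8]#[C:5]C(=O)N(C)C`, which bears C5 and C8. In the drawing, C4-C8 and C7-C5 form, N2-C4 goes from double to single, and C8-C5 goes from triple to double. The product holds a five-membered ring with one nitrogen in it. The acetyl group stays on C4 and the dimethylamide group stays on C5.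

Then the calculation. How long are the new bonds at the saddle point? The optimised saddle point has a single imaginary frequency of 343i cm-1. Its geometry has C4-C8 at 2.36 Å at the transition state. The forecast of 2.38 Å for C4-C8 came out 0.02 Å too long, which counts as a hit. For the other new bond the same structure has C7-C5 at 2.34 Å. The forecast of 2.22 Å for C7-C5 came out 0.12 Å too short, which counts as a hit. For scale, the calculation has C4-C8 at 1.51 Å at the product end of the path and C7-C5 at 1.51 Å.

How high is the climb to that structure? The level is B3LYP-D3(BJ)/def2-TZVP//B3LYP-D3(BJ)/def2-SVP in the gas phase and the energies are given in free energy (harmonic, 1 atm), unless something else is named; a barrier is counted from the separated molecules. Across the methods tried, the barrier in free energy (harmonic, 1 atm) above the separated molecules in the gas phase, always with the saddle point and the minima on both sides as optimised at B3LYP-D3(BJ)/def2-SVP, comes to 9.6 kcal/mol at B3LYP-D3(BJ)/def2-SVP, 11.6 kcal/mol at M06-2X/6-311+G(d,p), 13.3 kcal/mol at M06-2X/def2-TZVP, 12.7 kcal/mol at ωB97M-V/def2-TZVP and 13.0 kcal/mol at B3LYP-D3(BJ)/def2-TZVP. The blind forecast of 23.0 kcal/mol for the barrier in free energy (harmonic, 1 atm) above the separated molecules at B3LYP-D3(BJ)/def2-TZVP//B3LYP-D3(BJ)/def2-SVP in the gas phase came out 10.0 kcal/mol too high. The whole step comes with a reaction energy of -45.1 kcal/mol in free energy (harmonic, 1 atm) between the separate, relaxed molecules of the two sides at B3LYP-D3(BJ)/def2-TZVP//B3LYP-D3(BJ)/def2-SVP in the gas phase.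

What goes into the climb at the saddle point? Both partners pay for their shape: the electronic distortion energy of partner A at B3LYP-D3(BJ)/def2-SVP in the gas phase, 9.3 kcal/mol, is larger than that of partner B, 7.9 kcal/mol. Set against that is an electronic interaction energy of -21.0 kcal/mol between the two distorted partners at the transition state at B3LYP-D3(BJ)/def2-SVP in the gas phase. Among the frontier orbitals of the separate molecules, the calculation places the HOMO of partner A at -5.2 eV at B3LYP-D3(BJ)/def2-SVP and the LUMO of partner B at -0.9 eV at B3LYP-D3(BJ)/def2-SVP. The gap from the HOMO of partner A to the LUMO of partner B at B3LYP-D3(BJ)/def2-SVP, 4.3 eV, is smaller than the gap from the HOMO of partner B to the LUMO of partner A at B3LYP-D3(BJ)/def2-SVP, 5.6 eV. By bond order is meant the Wiberg bond order in the IAO basis, by charge the IAO charge, at B3LYP-D3(BJ)/def2-SVP. On charge flow, partner A has given up 0.16 e of charge at the transition state, and partner B has taken up 0.16 e of charge at the transition state.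

Last comes how far the bonds have changed. The bond order of C4-C8 at the transition state, 0.26, and that of C7-C5, 0.25, are about the same. Elsewhere in the structure the calculation has C8-C5 with a bond order of 2.51 at the transition state and C7-N2 with a bond order of 1.41. On average the two forming bonds stand at 25% of their change in bond order, with a synchronicity of 0.99 at the transition state. C4-C8 makes up 39% of the stretching of the two forming bonds in the imaginary mode, and C7-C5 makes up 61% of the stretching of the two forming bonds in the imaginary mode. At the transition state, C4-C8 and C7-C5 are about equally far along. As for the path, the path has a single stage. On where the saddle point stands along it, the blind forecast that the transition state would be early holds: this is an early transition state. For steps much like this one the more reliable ωB97M-V/def2-TZVP puts the reaction energy about 10 kcal/mol lower than B3LYP-D3(BJ)/def2-TZVP does, which would make it about -55 kcal/mol in free energy for this step.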